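The bonds to be made and broken are read from the labelled reaction `COC(=O)c1ccc([C@H:5]2[CH2:6][CH:7]=[N:1]2)cc1>>COC(=O)c1ccc(/[CH:5]=[N:1]/[CH:7]=[CH2:6])cc1`. C6-C5 breaks, N1-C5 rises to a double bond, C6-C7 rises to a double bond, and C7-N1 drops to a single bond. As drawn, from left to right, this step is a four-electron ring opening of a 1-azetine.

The reactant contains a four-membered ring. Of its atoms, C5 carries the benzene ring, with the ester group at the opposite position of that ring, while C6 is a methylene group and C7 carries one hydrogen. C5 is a stereocentre as drawn. In the product, an open chain, the benzene ring stands on the imine carbon C5 and the vinyl group stands on N1.

Throughout this discussion, bond orders are Wiberg bond orders in the IAO basis and charges are IAO charges, at B3LYP-D3(BJ)/def2-SVP. The drawn structures settle which bonds change and leave the transition state open. How long is C6-C5 there? How far has that bond gone, and what has happened meanwhile to the three bonds that change their order? Does charge gather at either end of the bond that breaks? Where between reactant and product does the saddle point lie?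

The calculation has C6-C5 measuring 1.57 Å at the reactant end of the path, and then C6-C5 measuring 2.10 Å at the transition state. For the bond that breaks, the optimised structure shows a C6-C5 bond order of 0.57. In terms of progress, C6-C5 stands at 44% of its change in bond order. The other three reacting bonds of the ring appear as a C6-C7 bond order of 1.30, an N1-C5 bond order of 1.25 and a C7-N1 bond order of 1.63.

On the substituted end of the breaking bond, the calculation places C5 with a charge of 0.01 e at the reactant end of the path, and then C5 with a charge of 0.03 e at the transition state. On the methylene end, it places C6 with a charge of -0.29 e at the reactant end of the path, and then C6 with a charge of -0.34 e at the transition state.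

As for the position on the path, the transition state is central. Does anything interrupt the way from ring to open chain? The path runs in one stage.

Two questions remain: how high is the saddle point, and where does the step end? For both, energies are given in free energy (harmonic, 1 atm) at ωB97M-V/def2-TZVP//B3LYP-D3(BJ)/def2-SVP in the gas phase, unless something else is named, and a barrier is counted from the minimum at the reactant end of the path. The ring opening requires a barrier of 29.2 kcal/mol in free energy (harmonic, 1 atm) above the minimum at the reactant end of the path at ωB97M-V/def2-TZVP//B3LYP-D3(BJ)/def2-SVP in the gas phase. The step closes with a reaction energy in free energy (harmonic, 1 atm) between the minima at the two ends of the path at ωB97M-V/def2-TZVP//B3LYP-D3(BJ)/def2-SVP in the gas phase that comes to -8.0 kcal/mol.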